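The diene `C[C:6](=[CH2:1])[C:5](F)=[CH2:3]` has two methylene ends, C1 and C3. C1 is joined to C6, which bears the methyl group; C3 is joined to C5, which bears the fluorine. Both groups sit on the inner carbons of the diene, and the two ends carry only hydrogens. The aldehyde `C1CC1[CH:8]=[O:9]` offers the carbonyl bond C8-O9, and C8 bears the cyclopropyl group.

Where is the fork? Each end of the diene can meet either atom of the carbonyl. On paths 1 and 2, C1-C8 and C3-O9 form. On paths 3 and 4, C3-C8 and C1-O9 form. In all four, C5-C6 rises to a double bond, and C8-O9, C1-C6 and C3-C5 each drop to a single bond. Path 2 leads to `CC1=C(F)CO[C@H](C2CC2)C1`, and path 4 leads to `CC1=C(F)C[C@@H](C2CC2)OC1`. Each pair shares its bonds and differs by name: paths 1 and 3 are endo, paths 2 and 4 exo. The reacting atoms form a ring of six atoms at each transition state.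

What can be reasoned from the structures alone? The forecaster reasoned that the carbon-carbon bond would form ahead of the carbon-oxygen bond. That should leave allyl-cation character on the diene fragment. A bond from C3 to C8 should put the positive charge across C5 and C1, where the fluorine could donate its lone pairs. A bond from C1 to C8 should put that charge across C6 and C3, with only the methyl group to support it. The fluorine would then withdraw from the central position. Oxygen approaching C3 was also expected to suffer repulsion from the fluorine. The forecaster expected that paths 3 and 4 would have the lower barriers. It thought that the cyclopropyl group would make attractive contact over the diene. It judged that endo would lie below exo in both pairs, with a gap smaller than the one between the regiochemistries.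

The level is ωB97M-V/def2-TZVP//B3LYP-D3(BJ)/def2-SVP in the gas phase and the energies are given in electronic energy, unless something else is named; a barrier is counted from the separated molecules. The blind forecast that the barriers would rise in the order path 3, path 4, path 1 and path 2 holds: in rising order of the barrier in electronic energy above the separated molecules at ωB97M-V/def2-TZVP//B3LYP-D3(BJ)/def2-SVP in the gas phase: path 3, 27.9 kcal/mol; path 4, 29.3 kcal/mol; path 1, 30.5 kcal/mol; path 2, 32.0 kcal/mol.

The transition states come next. The bond orders are of Wiberg's kind, in the IAO basis and the charges are IAO charges, at B3LYP-D3(BJ)/def2-SVP. How far have the new bonds come? The two exo paths come with C1-C8 at 2.02 Å and C3-O9 at 2.02 Å at the transition state of path 2 and C3-C8 at 2.04 Å and C1-O9 at 2.02 Å at the transition state of path 4. The two endo paths come with C3-C8 at 2.01 Å and C1-O9 at 2.03 Å at the transition state of path 3 and C1-C8 at 1.98 Å and C3-O9 at 2.05 Å at the transition state of path 1. C1-C8 is further along than C3-O9 at the transition state of path 1. The transition state is central in all four paths.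

What do the methylene ends carry? The calculation places -0.29 e on C1 at the transition state of path 2 and -0.17 e on C3. For the other regiochemistry, it places -0.34 e on C3 at the transition state of path 4 and -0.12 e on C1.

Now the two paths that join C3 to C8. Path 3 is favoured over path 4, of the paths computed. In numbers, the barrier in electronic energy above the separated molecules at ωB97M-V/def2-TZVP//B3LYP-D3(BJ)/def2-SVP in the gas phase of path 4 lies 1.4 kcal/mol above that of path 3. Across the regiochemistries, the barrier in electronic energy above the separated molecules at ωB97M-V/def2-TZVP//B3LYP-D3(BJ)/def2-SVP in the gas phase of path 3 lies 2.6 kcal/mol below that of path 1. The energies at the level of the geometries give a second pair of values. Path 3 has a barrier of 22.9 kcal/mol in electronic energy above the separated molecules at B3LYP-D3(BJ)/def2-SVP in the gas phase on path 3. Path 4 has a barrier of 24.4 kcal/mol in electronic energy above the separated molecules at B3LYP-D3(BJ)/def2-SVP in the gas phase on path 4.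

The products remain. In rising order of the reaction energy in electronic energy between the separate, relaxed molecules of the two sides at ωB97M-V/def2-TZVP//B3LYP-D3(BJ)/def2-SVP in the gas phase: path 3, -25.0 kcal/mol, and path 4, -25.0 kcal/mol, about the same; path 1, -23.6 kcal/mol, and path 2, -23.6 kcal/mol, about the same.

Does the reaction energy go along with the barrier here?

Among the four paths, in every pair that differs in both, the lower barrier in electronic energy above the separated molecules at ωB97M-V/def2-TZVP//B3LYP-D3(BJ)/def2-SVP in the gas phase goes with the lower reaction energy between the separate, relaxed molecules of the two sides; in two further pairs the barrier differs though the reaction energy does not.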